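The forecaster had before it the two drawn structures, `C[C-:3]=[N+:9]=[C:7](N)[CH2:4][CH3:8]` and `[CH2:4]=[C:7](N)[N:9]=[C:3](C)[CH3:8]`, the bonds that change, and the level of theory and medium that were to be used. It had no energy, no optimised geometry and no bond order. What can be read off the drawings is this. The methyl carbon C8 is attached to the methylene carbon C4 in the reactant and to C3 in the product. C3 carries a formal negative charge in the reactant and N9 a formal positive one, while the product is drawn free of formal charges. C4 and C3 are joined through C7 and N9, and C7 bears the amino group. In the step, C8-C3 forms and C8-C4 breaks, C7-N9 drops from a double to a single bond, and C4 ends as a terminal methylene carbon, doubly bonded to C7.

From this the forecaster reasoned that the methyl group would have to bridge between C4 and C3, partly bonded to both at once. In the forecaster's view a carbon group is poorly equipped for such bridging, so the shift should be intrinsically costly. Against that cost, the forecaster argued that the charge-separated, cumulated reactant would lie high in energy and that the neutral conjugated product would be much the more stable. It reasoned further that the amino group on C7 should support C4 as the methyl group departs, and that the negative charge on C3 would be quenched as C8 arrives. The forecaster concluded that these effects would temper the barrier but should leave it large. On geometry, the forecaster thought that the energy released would pull the transition state toward the reactant side, but that the span to be crossed should still force both partial bonds to be long and alike. It expected the forming bond to be somewhat longer than the breaking one, and it judged that the overall position would be central.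

The geometry of the saddle point comes first. In the minima on either side, the optimised structures show a C8-C4 distance of 1.52 Å at the reactant end of the path and a C8-C3 distance of 1.51 Å at the product end of the path. For the bond that forms, the saddle point has a C8-C3 distance of 2.26 Å at the transition state. The forecast of 2.25 Å for C8-C3 was 0.01 Å too short, which counts as a hit. The bond that breaks appears there with a C8-C4 distance of 2.08 Å. On this second length, the forecast of 2.05 Å for C8-C4 was 0.03 Å too short, which counts as a hit.

How far the bonding has changed at that geometry is a separate question, and it needs a convention: charges are IAO charges and bond orders are Wiberg bond orders in the IAO basis, at B3LYP-D3(BJ)/def2-SVP. The migrating carbon is tied to its two partners by a C8-C3 bond order of 0.42 at the transition state and a C8-C4 bond order of 0.53. Along the backbone between them, the computed values are a C7-C4 bond order of 1.32 and a C7-N9 bond order of 1.29. Expressed as progress, C8-C3 stands at 41% of its change in bond order, and C8-C4 stands at 49% of its change in bond order. For the pair, the two forming and breaking bonds have made 45% of their change in bond order on average. As to where the saddle point lies along the path, the blind forecast that the transition state would be central holds: this is a central transition state. The profile itself is simple, in that the path runs in one stage.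

The energies remain, and for them energies are given in electronic energy at ωB97M-V/def2-TZVP//B3LYP-D3(BJ)/def2-SVP in the gas phase, unless something else is named, and a barrier is counted from the minimum at the reactant end of the path. The two minima are separated by a reaction energy of -33.3 kcal/mol in electronic energy between the minima at the two ends of the path at ωB97M-V/def2-TZVP//B3LYP-D3(BJ)/def2-SVP in the gas phase. The dependence of the barrier on the functional can be checked on fixed geometries: keeping the structures of the saddle point and of the minima on both sides as B3LYP-D3(BJ)/def2-SVP gave them, the barrier in electronic energy above the minimum at the reactant end of the path in the gas phase is 57.3 kcal/mol at B3LYP-D3(BJ)/def2-SVP, 59.8 kcal/mol at M06-2X/def2-TZVP and 58.6 kcal/mol at ωB97M-V/def2-TZVP. The methyl shift carries a 58.6 kcal/mol barrier in electronic energy above the minimum at the reactant end of the path at ωB97M-V/def2-TZVP//B3LYP-D3(BJ)/def2-SVP in the gas phase. Regarding this height, the blind forecast of 48.0 kcal/mol for the barrier in electronic energy above the minimum at the reactant end of the path at ωB97M-V/def2-TZVP//B3LYP-D3(BJ)/def2-SVP in the gas phase was 10.6 kcal/mol too low.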